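How high is the barrier to closing the ring in this step, given that two new bonds have to form to close it?

The step as drawn is `C[N-:3][N+:8]#[C:1]C(F)(F)F.CO[C@@H](C)[CH:7]=[O:9]>>CO[C@@H](C)[C@H:7]1[N:3](C)[N:8]=[C:1](C(F)(F)F)[O:9]1`. The step drawn here, read from left to right, is a 1,3-dipolar cycloaddition of a nitrile imine to a carbonyl group. Partner A is `C[N-:3][N+:8]#[C:1]C(F)(F)F`, which bears C1, N3 and N8, and partner B is `CO[C@@H](C)[CH:7]=[O:9]`, which bears C7 and O9.

Start with the drawing. Two bonds form: C1-O9 and N3-C7. On the right, C7, N3, N8, C1 and O9 make up a five-membered ring. O9-C7 drops to a single bond, and C1-N8 is drawn triple on the left and double on the right. C1 carries the trifluoromethyl group and N3 a methyl group. C7 carries a hydrogen and is joined to a carbon bearing a methoxy group and a methyl group.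

What has to be known? Is there an intermediate on the way to the ring, or does the path run straight through? The path has a single stage, and along the path N3-C7 and C1-O9 change together.

Where do the atoms stand at the top of that passage? The optimised structure has C1-O9 at 2.12 Å and N3-C7 at 2.16 Å at the transition state. The finished ring has C1-O9 measuring 1.37 Å at the product end of the path and N3-C7 measuring 1.47 Å.

Distances leave open how much bonding exists at that point. The charges are IAO charges and the bond orders are of Wiberg's kind, in the IAO basis. The two forming bonds have made 26% of their change in bond order on average at the transition state, and the transition state is early. Of the bonds already in place, the structure keeps a bond order of 1.97 for C1-N8 at the transition state, a bond order of 1.62 for O9-C7 and a bond order of 1.52 for N3-N8.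

Which partner hands over electrons on the way up? Partner A has given up 0.10 e of charge at the transition state, and partner B has taken up 0.10 e of charge at the transition state. And the frontier orbitals? The gap from the HOMO of partner B to the LUMO of partner A at B3LYP-D3(BJ)/def2-SVP, 5.3 eV, is smaller than the gap from the HOMO of partner A to the LUMO of partner B at B3LYP-D3(BJ)/def2-SVP, 6.0 eV.

Now the price asked for at the outset. What follows is electronic energy at B3LYP-D3(BJ)/def2-SVP in the gas phase wherever nothing else is named, with each barrier counted from the complex of the two partners. In the calculation, the barrier in electronic energy above the complex of the two partners in the gas phase, always with the saddle point and the minima on both sides as optimised at B3LYP-D3(BJ)/def2-SVP, comes to 9.7 kcal/mol at B3LYP-D3(BJ)/def2-SVP, 11.6 kcal/mol at B3LYP-D3(BJ)/def2-TZVP, 13.1 kcal/mol at ωB97X-D/6-311+G(d,p) and 11.7 kcal/mol at ωB97X-D/def2-SVP.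

Where does the step end? The computed path closes with a reaction energy of -46.1 kcal/mol in electronic energy between the minima at the two ends of the path at B3LYP-D3(BJ)/def2-SVP in the gas phase.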